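The 4-pyridyl member: `[CH:5]#[N+:4][S-:2].c1cc([C:7]2=[CH:3]CCC2)ccn1>>c1cc([C@@:7]23CCC[C@@H:3]2[S:2][N:4]=[CH:5]3)ccn1`

The isopropyl member: `[CH:5]#[N+:4][S-:2].CC(C)[C:7]1=[CH:3]CCC1>>CC(C)[C@@:7]12CCC[C@@H:3]1[S:2][N:4]=[CH:5]2`

As drawn, from left to right, either reaction is a 1,3-dipolar cycloaddition of a nitrile sulfide to an alkene.

Same in both: the nitrile sulfide, a chain of three atoms with C5 carrying one hydrogen and triple-bonded to N4, N4 in the middle with a formal plus charge, and S2 at the other end with a formal minus charge. The other partner in each is a cyclopentene with a substituent on one alkene carbon. Its double bond is C7-C3: C7 holds the substituent, C3 holds a hydrogen. Two bonds form, C5-C7 and S2-C3. No bond breaks as drawn; C5-N4 drops to a double bond and C7-C3 drops to a single bond.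

The one group that differs sits directly on C7, one of the atoms taking a new bond. In the 4-pyridyl member it is a pyridine ring attached through the carbon opposite its nitrogen; in the isopropyl member it is a branched three-carbon group attached through its central carbon.

Each product is a fused bicycle: a new five-membered ring holding one sulfur and one nitrogen, sharing an edge with the original five-membered carbon ring. In it, C7 has four carbon neighbours, one of them in the changed group, and C3 carries S2 and keeps its hydrogen.

Which barrier is the lower is said only for gaps over 1.0 kcal/mol; for either member a barrier is the height above the separated molecules; one set of geometries, from B3LYP-D3(BJ)/def2-SVP, serves both levels; all barriers here are electronic energies in the gas phase.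

The barriers at B3LYP-D3(BJ)/def2-SVP are 2.7 kcal/mol for the 4-pyridyl member and 4.1 kcal/mol for the isopropyl member: the two lie 1.4 kcal/mol apart, and the 4-pyridyl member has the lower barrier.

For the 4-pyridyl member the barrier at ωB97M-V/def2-TZVP is 6.9 kcal/mol, for the isopropyl member it is 9.1 kcal/mol; the gap is 2.2 kcal/mol, and the lower barrier is the 4-pyridyl member's.

The change from B3LYP-D3(BJ)/def2-SVP to ωB97M-V/def2-TZVP moves the 4-pyridyl member's barrier by +4.2 kcal/mol and the isopropyl member's by +5.0 kcal/mol; with its sign, as the isopropyl member's barrier less the 4-pyridyl member's, the gap reads +1.4 kcal/mol and then +2.2 kcal/mol: a move of 0.8 kcal/mol.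

Over 522 counted pairs, made of 364 reactions of this class, a gap moves by 0.4 kcal/mol in the median where a barrier moves by 5.1 kcal/mol (sizes alone), and by 0.8 kcal/mol or less in eight pairs of ten; where the gap is called at B3LYP-D3(BJ)/def2-SVP, in 284 pairs, the order holds at ωB97M-V/def2-TZVP in 243, turns in none and is too close to call in 41; this pair is one of those counted.

Where a further pair of the class comes in, the gap at B3LYP-D3(BJ)/def2-SVP carries over to ωB97M-V/def2-TZVP as it is, within 0.8 kcal/mol in eight cases of ten; against a gap's 0.4 kcal/mol, a barrier's own median move is 5.1 kcal/mol: twice as much or more; these numbers leave aside how near either level comes to the truth.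

This pair's own move of the gap, 0.8 kcal/mol, lies within the 0.8 kcal/mol of eight in ten; the order of the two holds, with the 4-pyridyl member the lower at B3LYP-D3(BJ)/def2-SVP as at ωB97M-V/def2-TZVP.

How often such an estimate holds was counted on some computed cases of the class; for further cases it may hold less often.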